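`Cc1cccc([S@@H+:5][Si-:8](C)C)c1`

Si8-H5 has to be made and S5-H5 has to be broken in `Cc1cccc([S@@H+:5][Si-:8](C)C)c1>>Cc1cccc([S:5][SiH:8](C)C)c1`. The step drawn here, read from left to right, is a shift of a hydrogen from sulfur to silicon in the Lewis adduct of a silylene with a single thiol molecule, the second half of the insertion into the S-H bond, computed in the gas phase. On the left stands the adduct, a single species with formal charges on two neighbouring atoms and none overall. Its carbon frame is a six-membered benzene ring with one methyl group. The sulfur sits on the ring meta to that methyl group. In the adduct, S5 has three bonds, to a ring carbon, to H5 and to Si8, and it is drawn with a formal positive charge and as a stereocentre. Si8 also has three bonds, to S5 and to two methyl groups, and it is drawn with a formal negative charge. On the right stands one neutral molecule with no formal charges anywhere. Here S5 has two bonds, to the ring carbon and to Si8, and it carries no hydrogen and no drawn stereocentre. Si8 now has four bonds, to S5, to the two methyl groups and to the former H5. H5 passes from S5 to Si8, and that is the whole change in the drawing. Reaction energies are differences between the reactant and the product, each at its lowest located minimum; electronic energies in the gas phase are used throughout; one set of geometries, optimised at B3LYP-D3(BJ)/def2-SVP, serves both levels. From B3LYP-D3(BJ)/def2-SVP to ωB97M-V/def2-TZVP this step's reaction energy goes from -53.9 kcal/mol to -56.9 kcal/mol; the shift is -3.0 kcal/mol. Among the 141 steps counted for this class, the median shift is -1.7 kcal/mol and eight of ten fall between -2.5 kcal/mol and -0.9 kcal/mol; among those counted, this step lies under that span. On a further step of the class, its reaction energy at B3LYP-D3(BJ)/def2-SVP less 1.7 kcal/mol stands for the one at ωB97M-V/def2-TZVP, with a margin of 0.8 kcal/mol, that span's farthest reach from its median; the margin is on the shift between the two levels alone, not on how accurate either level is. Worked on this step, -53.9 kcal/mol less 1.7 kcal/mol makes -55.6 kcal/mol, where ωB97M-V/def2-TZVP gives -56.9 kcal/mol, a gap of 1.3 kcal/mol, outside the margin; the rule aside, 3.0 kcal/mol separates the value at B3LYP-D3(BJ)/def2-SVP from the value at ωB97M-V/def2-TZVP.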